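How high is the barrier of the step below, and what do its two changing bonds look like at the transition state? The reaction as drawn is `c1(Br)ccc(cc1)NC(c1c(=O)oc2[n:4]cccc2c1O)=O.Fc1ccc([CH2:7][Br:5])cc1>>C(Nc1ccc(Br)cc1)(=O)c1c(=O)oc2[n+:4]([CH2:7]c3ccc(cc3)F)cccc2c1O.[Br-:5]`. The step is a displacement of halide from an alkyl halide by a pyridine-type nitrogen. The substrate is built on two fused six-membered rings. One of these rings holds N4, which carries no hydrogen. One neighbour of N4 is a ring carbon bearing hydrogen, and the other is the fusion carbon that bears the ring oxygen. The second ring carries a hydroxyl group, a ring carbonyl and an amide group with a para-bromophenyl substituent. In the fluorobenzyl bromide, C7 bears two hydrogens, Br5 and a benzene ring with fluorine para to C7. Only one bond forms and one breaks: N4-C7 forms, and C7-Br5 breaks. In the product N4 carries a formal positive charge, and bromide stands apart as an anion. The drawings leave several questions open. How close are N4 and C7 at the saddle, how stretched is C7-Br5, and which partner gives up charge?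

Two lengths frame the matter: the optimised structures have C7-Br5 measuring 1.96 Å at the path's reactant end, and N4-C7 at 1.51 Å at the product end of the path. The structure between them has 1.86 Å for N4-C7 and 2.67 Å for C7-Br5 in the transition structure. How much of each bond is present in that structure? For this question, GFN2-xTB supplied charges and Wiberg bond orders. The computation finds an N4-C7 bond order of 0.49 in the transition structure and a C7-Br5 bond order of 0.29. Which partner supplies charge, and which receives it? On this point, the substrate has given up charge at the saddle point, and the fluorobenzyl bromide has taken up charge at the saddle point. The height remains to be stated. For the energy, the scale is gas-phase free energy (Grimme's treatment of low modes, at 298 K and 1 atm), from the complex of the two partners, where nothing else is named. The neural network potential OrbMol v2 produced geometries and energies. The computed step has a 42.6 kcal/mol barrier. A single starting conformer underlies the barrier. The potential imitates ωB97M-V with def2-TZVPD.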